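`O=c1o[cH:8][cH:3][cH:5][cH:2]1.C[C:1](C=O)=[CH2:7]`

Next to the reacting atoms of `O=c1o[cH:8][cH:3][cH:5][cH:2]1` stand the ring's carbonyl carbon, beside C2, and the ring oxygen, beside C8; C5 and C3 lie between C2 and C8. On C1 of `C[C:1](C=O)=[CH2:7]` sit a methyl group and a formyl group, and C7 is a methylene end. These two molecules combine to one product, `C[C@@:1]1(C=O)[C@H:2]2C(=O)O[C@H:8]([CH:3]=[CH:5]2)[CH2:7]1`. As drawn, from left to right, this step is a Diels-Alder reaction of a 2-pyrone with an alkene.

Which bonds are new on the product side? Two bonds form: C2-C1 and C8-C7. C2, beside the carbonyl carbon, is joined to the carbon that carries the methyl and formyl groups, and C8, beside the ring oxygen, to the methylene end.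

Which bonds are gone? No link between two atoms is lost; three double bonds are. C1-C7 drops to a single bond, as do C3-C8 and C2-C5, and C3-C5 rises to a double bond.

What surrounds the reacting atoms in the product? C1 is bonded to four carbons: the methyl carbon, the formyl carbon, C2 and C7. C2 and C8 each carry one hydrogen and are the bridgeheads of a bicycle. Three bridges link them: the carbonyl carbon with the ring oxygen, C5 with C3, and C1 with C7. The drawing fixes the configuration at C1, C2 and C8.

A reaction energy is the difference between the separate, relaxed molecules of the two sides; one set of geometries, optimised at B3LYP-D3(BJ)/def2-SVP, serves both levels; the energies are electronic, in the gas phase. At B3LYP-D3(BJ)/def2-SVP this step's reaction energy is -21.3 kcal/mol; at B3LYP-D3(BJ)/def2-TZVP it is -14.5 kcal/mol; the shift is +6.8 kcal/mol. In this class, with 317 steps counted, the shift has a median of +7.0 kcal/mol, eight of ten from +6.2 kcal/mol to +8.4 kcal/mol; this step is among those counted and lies inside that span. As to a further step of the class, its reaction energy at B3LYP-D3(BJ)/def2-SVP plus 7.0 kcal/mol stands for the one at B3LYP-D3(BJ)/def2-TZVP, with a margin of 1.4 kcal/mol, that span's farthest reach from its median; such a margin covers the move from one level to the other and says nothing of the error left at the second. Worked on this step, -21.3 kcal/mol plus 7.0 kcal/mol makes -14.3 kcal/mol, where B3LYP-D3(BJ)/def2-TZVP gives -14.5 kcal/mol, 0.2 kcal/mol away, inside the margin. B3LYP-D3(BJ)/def2-TZVP puts this step's reaction energy too high: on the same geometries ωB97M-V/def2-TZVP gives -26.9 kcal/mol.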